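What could the forecaster see, and what could it not? It had the drawn reaction, `c1(OC)c([c:5](O[C@@H](C)C(F)(F)F)[cH:4][cH:8]c1C#N)C(N1Cc2c(nn(-c3ncc(cc3)F)c2)C1)=O.F[C:2](F)F>>C(#N)C1=C(OC)C(=[C:5](O[C@@H](C)C(F)(F)F)[C@@H:4]([C:2](F)(F)F)[CH:8]1)C(=O)N1Cc2cn(nc2C1)-c1ccc(cn1)F`, with the bonds that change marked. It had no length and no energy from any calculation. On the left stand the substrate, with hydrogen on C4 and C8 and an ether oxygen on C5, and the trifluoromethyl radical, whose carbon is C2. On the right, C4 carries both its hydrogen and the new bond to C2, and the unpaired electron is drawn on C8.

In kind, the step is an addition of a small carbon radical to a ring carbon of a six-membered aromatic ring.

The forecaster reasoned that this radical was highly reactive and strongly electrophilic. It reasoned that the new bond would be strong, and it pictured an early transition state with a long forming bond. The forecaster judged that the alkoxy group on C5 would favor attack by such a radical at the neighbouring C4. It expected the cyano group and the amide carbonyl to pull electron density from the ring, and it expected them to raise the barrier. The forecaster concluded that these opposing effects would roughly cancel. It thought that long-range attraction to this large substrate might lower the apparent barrier slightly.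

Two things have to be known now: the length of the forming bond and the height of the barrier. How far apart are the two carbons at the saddle point? The computation returns C4-C2 at 2.20 Å in the transition structure. The forecast of 2.28 Å for C4-C2 is 0.08 Å longer than the calculated value. What is the reference for that distance on the other side? The computed structure has C4-C2 of length 1.54 Å in the path's last minimum.

And what of the two ring bonds at C4? As drawn, each of them turns into a single bond in the product. For the first, the computed values are C8-C4 at 1.38 Å at the path's start, C8-C4 at 1.40 Å in the transition state and C8-C4 at 1.50 Å at the path's product end. For the second, they are C4-C5 at 1.39 Å at the reactant end of the path, C4-C5 at 1.42 Å at the saddle and C4-C5 at 1.50 Å at the path's end.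

Before any energy can be weighed, its kind has to be named. The zero is the separated molecules, with gas-phase electronic energy. The origin of energies and geometries is OrbMol v2, a neural network potential.

What separates the two sides of the step? The calculation puts there a -22.3 kcal/mol reaction energy, between the separated, relaxed molecules of both sides. How high, then, is the climb to the saddle point? The answer is a barrier of 4.1 kcal/mol. The blind guess of 4.0 kcal/mol for the barrier lies 0.1 kcal/mol under the calculated value. A single initial conformer lies behind the barrier. The potential stands in for ωB97M-V/def2-TZVPD. A fit to DFT on related steps raised the energy of the separated reactants by four tenths of a kcal/mol.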